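Start with what sits on the reacting atoms in the drawing `CO[CH:5]=[C:3]=O.CC[C:2](C)=[C:8]=O>>CC[C@:2]1(C)[C:3](=O)[C@H:5](OC)[C:8]1=O`. As drawn, from left to right, this step is a [2+2] cycloaddition of two ketenes to a cyclobutane-1,3-dione. In `CO[CH:5]=[C:3]=O`, C5 carries a methoxy group and one hydrogen and is double-bonded to C3, the carbonyl carbon of that ketene. In `CC[C:2](C)=[C:8]=O`, C2 carries an ethyl group and a methyl group and is double-bonded to C8, the carbonyl carbon on that side. The new bonds cross between the molecules. C5-C8 forms, joining the methoxy-bearing carbon to the carbonyl carbon of the partner. C3-C2 forms, joining the other carbonyl carbon to the carbon with the ethyl and methyl groups. C5-C3 drops to a single bond, and C2-C8 drops to a single bond. The product `CC[C@:2]1(C)[C:3](=O)[C@H:5](OC)[C:8]1=O` is a four-membered carbon ring in the order C2, C3, C5, C8, with a ketone oxygen on C3 and another on C8. Its C2 has four carbon neighbours, its C5 has two carbons, one hydrogen and one oxygen, and both are drawn as stereocentres. One level serves throughout, B3LYP-D3(BJ)/def2-SVP, and the energies are electronic; the geometries are those optimised in the gas phase, and a solvent model enters by single-point energies on them; barriers are heights above the separated molecules. For this step the calculation gives a barrier of 13.0 kcal/mol in the gas phase and of 11.0 kcal/mol in a conductor-like polarizable continuum model of toluene: the change of medium shifts the barrier by -2.0 kcal/mol. In the class as counted, 51 steps, the same change of medium shifts the barrier by -2.5 kcal/mol in the median, and by -3.5 kcal/mol to -1.7 kcal/mol in eight of ten; this step is one of the counted; it lies within that span. When a further step of the class is taken up, the class's rule gives that step's barrier in the conductor-like model of toluene as the one in the gas phase less 2.5 kcal/mol; the margin on that is 1.0 kcal/mol (so far does the span reach from its median); what the margin covers is the shift's spread among the counted steps, not a model's error. On the present step 13.0 kcal/mol less 2.5 kcal/mol comes out at 10.5 kcal/mol, and the calculation in the conductor-like model of toluene has 11.0 kcal/mol, a distance of 0.5 kcal/mol, inside the margin; without the 2.5 kcal/mol of the rule the gap is 2.0 kcal/mol.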